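In `FC(F)(F)[C:2]([CH:8]=[C:3]=[O:4])=[O:1]` the trifluoromethyl group sits on C2, next to the carbonyl oxygen O1, and C8 links C2 to the ketene carbon C3, which bears O4. In `CS[C:7]#[CH:9]` the methylthio group sits on C7, and C9 is the terminal alkyne carbon, which carries a hydrogen. The step as drawn is `FC(F)(F)[C:2]([CH:8]=[C:3]=[O:4])=[O:1].CS[C:7]#[CH:9]>>CS[c:7]1[o:1][c:2](C(F)(F)F)[cH:8][c:3](=[O:4])[cH:9]1`. As drawn, from left to right, this step is a [4+2] cycloaddition of an alpha-oxoketene with an alkyne to a 4H-pyran-4-one. Two bonds form, O1-C7 and C3-C9, and O4 stays outside the new ring.

The forecaster reasoned that C3 would be the most electrophilic site of the ketene, with the trifluoromethyl group on C2 pulling further electron density out of the conjugated system. It reasoned that the methylthio group would push density toward C9. C9 should therefore attack C3 first, and O1 should then capture a sulfur-stabilised cationic carbon at C7, so that C3-C9 would change before O1-C7. The forecaster judged that a zwitterion would collapse without a barrier of its own, and it expected a single stage. The forecaster argued that the donor-acceptor match should lower the barrier, but that the stiffness of an alkyne should keep the barrier from being trivial. It expected a central transition state, since C3-C9 should carry the main change there while O1-C7 would have scarcely begun.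

For the numbers that follow, the level is B3LYP-D3(BJ)/def2-SVP in the gas phase and the energies are given in electronic energy, unless something else is named; a barrier is counted from the complex of the two partners. Bond orders are Wiberg bond orders in the IAO basis. The atoms to watch are O1 and C7 on one side, C3 and C9 on the other. 1% into the stretch of the path in which the bonds change, the electronic energy at B3LYP-D3(BJ)/def2-SVP in the gas phase stands at 9.9 kcal/mol above the complex of the two partners; O1-C7 is 2.86 Å long (bond order 0.00), C3-C9 is 2.41 Å long (0.12).

How high is the climb? The calculation gives a barrier of 16.2 kcal/mol in electronic energy above the complex of the two partners at ωB97M-V/def2-TZVP//B3LYP-D3(BJ)/def2-SVP in the gas phase. Beside it stands a barrier of 11.3 kcal/mol in electronic energy above the complex of the two partners at B3LYP-D3(BJ)/def2-SVP in the gas phase. The blind forecast of 12.0 kcal/mol for the barrier in electronic energy above the complex of the two partners at B3LYP-D3(BJ)/def2-SVP in the gas phase came out 0.7 kcal/mol too high, which counts as a hit.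

Where on the way does the transition state lie? The transition state comes at 13% of the stretch of the path in which the bonds change. The blind forecast that the transition state would be central does not hold: the two forming bonds have made 14% of their change in bond order at the transition state, on average: by that measure (under 40% early, over 60% late) it is early; where it lies on the way, in per cent of the stretch, is another measure.

Do C3-C9 and O1-C7 change together or one after the other? The blind forecast that C3-C9 would change before O1-C7 along the path holds: along the path C3-C9 changes before O1-C7. C3-C9 is half changed at 22% of the stretch of the path in which the bonds change, and O1-C7 is half changed at 79% of that stretch. For the shape of the profile, the blind forecast that the path would run in one stage does not hold: the path runs in two stages through a single transition state, with no minimum between them.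

Attention now turns to O1 and C7 at the middle of the stretch. 50% into the stretch of the path in which the bonds change, the electronic energy at B3LYP-D3(BJ)/def2-SVP in the gas phase stands at 6.1 kcal/mol above the complex of the two partners; O1-C7 is 2.56 Å long (bond order 0.08), C3-C9 is 1.59 Å long (0.81). At 50% of that stretch the path is not yet at its end: the energy there lies 60.5 kcal/mol above the minimum at the product end of the path. The step closes with a -54.4 kcal/mol reaction energy in electronic energy between the minima at the two ends of the path at B3LYP-D3(BJ)/def2-SVP in the gas phase.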